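The bonds that have to be made and broken can be read from the labelled reaction `C/[N+:5]([CH2-:6])=[CH:9]\C#N.COC(=O)[CH:1]=[CH2:3]>>COC(=O)[C@H:1]1[CH2:6][N:5](C)[C@@H:9](C#N)[CH2:3]1`. No bond breaks in this step, and two bonds form, C9-C3 and C6-C1. C3-C1, the double bond of methyl acrylate, drops to a single bond. C6-N5 is drawn as a single bond on both sides of the arrow.

One partner is an azomethine ylide. N5 carries a methyl group and a formal positive charge; it is joined to C6, a methylene end with a formal negative charge, and by a double bond to C9, which bears a hydrogen and the cyano group. In the other partner, methyl acrylate, C1 bears a hydrogen and the ester group, and C3 is the methylene end.

The labels fix the regiochemistry as drawn: the methylene carbon C6 meets the ester-bearing carbon C1, and the cyano-bearing carbon C9 meets the methylene end C3. Three electron pairs are rearranged in the drawing: the lone pair on C6, the second pair between C1 and C3, and the second pair between N5 and C9, which ends as the lone pair on N5.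

Walking round the product from C1 leads through C6, N5, C9 and C3 and back to C1, so the product holds a five-membered ring, a pyrrolidine. In that ring C3 lies between C9 and C1, and C6 lies between C1 and N5. N5 is now a neutral nitrogen with three single bonds, to the methyl group, C6 and C9, and the formal charges of the ylide are gone. C1 and C9 are the stereocentres of the product as drawn. Both new bonds form in the same step, through a transition state classed as endo, in which the ester carbonyl group is s-cis to the reacting C3-C1 double bond.

Each number in a solvent rests on single points at the gas-phase geometries, in electronic energy at B3LYP-D3(BJ)/def2-SVP, and is set against the gas phase; the barrier is counted from the complex of the two partners; up to 0.5 kcal/mol counts as about the same. The calculation gives a barrier of 1.7 kcal/mol in the gas phase. Acetonitrile raises the barrier by 0.2 kcal/mol in the conductor-like model and raises it by 0.4 kcal/mol in SMD: both count as about the same as in the gas phase. Toluene raises the barrier by 0.1 kcal/mol in the conductor-like model and raises it by 0.3 kcal/mol in SMD: both count as about the same as in the gas phase. In the conductor-like model the barrier comes out about the same in acetonitrile and in toluene: 0.1 kcal/mol apart. The charges are IAO charges. The labelled atoms are the alkene carbons C1 and C3, the ylide carbons C6 and C9 and the ylide nitrogen N5; at them C9-C3 and C6-C1 form, C3-C1 drops to a single bond, and C6-N5 is drawn single on both sides. The labelled atoms bear about as much charge, whatever its sign, at the transition state as at the reactant end of the path. In every 100 steps computed alike whose labelled atoms bear about as much charge, signs aside, at the transition state, acetonitrile in the conductor-like model lowers the barrier in 51, raises it in 16 and leaves it about the same in 33: this step belongs to the 33 with about the same barrier; in SMD acetonitrile leaves this step's barrier about the same.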